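Two neighbouring atoms carry the change in `Fc1cccc(CC[S@@H+:3][SiH2-:1])c1>>Fc1cccc(CC[S:3][SiH3:1])c1`. On the left, S3 bears a positive formal charge, and three things are bonded to it: H3, Si1 and a two-carbon chain that ends in a benzene ring with a fluorine in the meta position. Si1 bears a negative formal charge and has two hydrogens of its own besides its bond to S3.

What differs on the right? The former H3 now stands on Si1, which has three hydrogens, and S3 keeps its chain and Si1 but has no hydrogen. Both formal charges are gone. Reading the two sides against each other, the S3-H3 bond breaks and Si1-H3 forms as a new bond. The ring and its fluorine stay as drawn on both sides.

The step drawn here, read from left to right, is a shift of a hydrogen from sulfur to silicon in the Lewis adduct of a silylene with a single thiol molecule, the second half of the insertion into the S-H bond, computed in the gas phase.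

The saddle point and the minima on both sides were optimised at B3LYP-D3(BJ)/def2-SVP, and each other level named below is a single point on those geometries. How high does the barrier of this step come out, and how far does that number differ from one level to the next? For the energies that come, the level is B3LYP-D3(BJ)/def2-SVP in the gas phase, the energies are given in electronic energy and a barrier is counted from the reactant at its lowest located minimum, unless something else is named.

What does a change of basis set alone do, with the functional kept? Going from B3LYP-D3(BJ)/def2-SVP to B3LYP-D3(BJ)/def2-TZVP//B3LYP-D3(BJ)/def2-SVP, in electronic energy in the gas phase, raises the barrier, counted from the reactant at its lowest located minimum, by 1.3 kcal/mol.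

The next level in the order brings in another functional, on that larger basis set. Going from B3LYP-D3(BJ)/def2-SVP to PBE0-D3(BJ)/def2-TZVP//B3LYP-D3(BJ)/def2-SVP, in electronic energy in the gas phase, moves the barrier, counted from the reactant at its lowest located minimum, by 1.0 kcal/mol: the two values count as about the same.

The last level in the order differs in functional and in basis set alike. Going from B3LYP-D3(BJ)/def2-SVP to ωB97X-D/6-311+G(d,p)//B3LYP-D3(BJ)/def2-SVP, in electronic energy in the gas phase, raises the barrier, counted from the reactant at its lowest located minimum, by 1.8 kcal/mol.

Those were the shifts; what are the barriers themselves, in the same order of levels? Keeping the structures of the saddle point and of the minima on both sides as B3LYP-D3(BJ)/def2-SVP gave them, the barrier in electronic energy above the reactant at its lowest located minimum in the gas phase is 15.7 kcal/mol at B3LYP-D3(BJ)/def2-SVP, 17.0 kcal/mol at B3LYP-D3(BJ)/def2-TZVP, 16.7 kcal/mol at PBE0-D3(BJ)/def2-TZVP and 17.5 kcal/mol at ωB97X-D/6-311+G(d,p).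

Now the other end of the path: what separates the product from the reactant? The step carries a reaction energy that comes to -44.2 kcal/mol in electronic energy between the reactant and the product, each at its lowest located minimum at B3LYP-D3(BJ)/def2-SVP in the gas phase. The next entry in the order is a reaction energy that comes to -44.3 kcal/mol in electronic energy between the reactant and the product, each at its lowest located minimum at B3LYP-D3(BJ)/def2-TZVP//B3LYP-D3(BJ)/def2-SVP in the gas phase. Then comes a reaction energy that comes to -44.4 kcal/mol in electronic energy between the reactant and the product, each at its lowest located minimum at PBE0-D3(BJ)/def2-TZVP//B3LYP-D3(BJ)/def2-SVP in the gas phase. The order ends with a reaction energy that comes to -46.8 kcal/mol in electronic energy between the reactant and the product, each at its lowest located minimum at ωB97X-D/6-311+G(d,p)//B3LYP-D3(BJ)/def2-SVP in the gas phase.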